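Which bonds are made and which are lost in the step `C[C:9](C(F)F)=[CH2:8].CC(C)[C:2](=[O:7])[O:1][OH:6]>>C[C@@:9]1(C(F)F)[CH2:8][O:6]1.CC(C)[C:2]([OH:7])=[O:1]`? Among the reacting alkene carbons of `[CH2:8]=[C:9](C)C(F)F`, C8 is a methylene end and C9 carries a methyl group and a difluoromethyl group, with both fluorines on the carbon next to C9. The other reactant, `CC(C)[C:2](=[O:7])[O:1][OH:6]`, is a peracid: an isopropyl group sits on C2, C2 is double-bonded to O7 and single-bonded to O1, and the chain runs on from O1 to O6, which carries H6. As drawn, from left to right, this step is an epoxidation of an alkene by a peracid (the Prilezhaev reaction). The first product, `C[C@@:9]1(C(F)F)[CH2:8][O:6]1`, is an epoxide with a three-membered ring. Its oxygen is O6, which has lost its place in the peroxy chain. C8-O6 and C9-O6 are the new bonds to this oxygen, and C8-C9 drops to a single bond. C9 is drawn with a defined configuration in the epoxide. The second product, `CC(C)[C:2](=[O:1])[OH:7]`, is a carboxylic acid. O6-O1 breaks, and O6-H6 breaks as well. H6-O7 forms, and H6 stands on the oxygen that was the carbonyl oxygen of the peracid. O1-C2 rises to a double bond and C2-O7 drops to a single bond: the two oxygens on C2 exchange their roles. A single level serves throughout, B3LYP-D3(BJ)/def2-SVP in the gas phase, for geometries and harmonic frequencies too; the two reaction energies told here are taken between the separate, relaxed molecules of the two sides, as the product side's energy less the reactant side's; throughout this class two molecules become two others. This step has an electronic reaction energy of -48.5 kcal/mol; with zero-point energy it stands at -47.3 kcal/mol: a correction of +1.2 kcal/mol. Zero-point energy is what vibrations hold even at absolute zero: the correction is the product side's zero-point energy less the reactant side's. Class aside, over 2,071 computed steps in which two molecules become two others, none larger than 23 non-hydrogen atoms, the corrections have their median at +1.2 kcal/mol; -0.2 kcal/mol to +1.8 kcal/mol holds four in five; without a class to go by, the estimate is the electronic reaction energy plus 1.2 kcal/mol, give or take 1.4 kcal/mol. A step run backwards has the opposite correction, though, so that estimate holds only for steps like those counted. Set apart as this class, 503 counted steps show a median correction of +1.4 kcal/mol, with +1.0 kcal/mol to +1.7 kcal/mol for four in five; this step lies inside that range. The reaction energy with zero-point energy of a further step of this class is estimated by its electronic reaction energy plus 1.4 kcal/mol, the margin being 0.4 kcal/mol, as far as that range reaches from the median; what the margin covers is the correction's spread, not the error of a reaction energy. For this step the coarser estimate, -47.3 kcal/mol, meets the computed value to the tenth. With the class's median instead, -48.5 kcal/mol plus 1.4 kcal/mol makes -47.1 kcal/mol, 0.2 kcal/mol away from the computed -47.3 kcal/mol, inside the class's margin of 0.4 kcal/mol; on this step the rule by the count of molecules is the closer of the two.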